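`C[C@H:5]1[CH:4]=[C:9](C=O)[CH2:7][C:1]1=[O:6]>>C/[CH:5]=[CH:4]/[C:9](C=O)=[CH2:7].[C-:1]#[O+:6]`

`CC(C)[C:9]1=[CH:4][C@H:5](C)[C:1](=[O:6])[CH2:7]1>>CC(C)[C:9](/[CH:4]=[CH:5]/C)=[CH2:7].[C-:1]#[O+:6]`

Read from left to right, both reactions drawn here are of one class: each is a cheletropic loss of carbon monoxide from a cyclic ketone to a diene.

The single change between the two structures is the group on C9: the formyl member carries a formyl group there, the isopropyl member an isopropyl group. Each starting material is a five-membered cyclic ketone with one double bond in the ring. Going round the ring, C1 is the carbonyl carbon, double-bonded to O6. Its two ring neighbours are C5, which bears a methyl group, and C7, a methylene carbon. C4 links C5 to C9, and the ring double bond is C4-C9. In both members two bonds break, C5-C1 and C7-C1, and no new bond forms between atoms that start apart. Both broken bonds end on the carbonyl carbon, so C1 leaves the ring with O6 as carbon monoxide. The four ring carbons left behind open into a chain: C5-C4 rises to a double bond, C9-C7 rises to a double bond, and C4-C9 drops to a single bond; in the departing carbon monoxide, C1-O6 rises to a triple bond. C9 is bonded to C4, C7 and the changed group in reactant and product alike. The changed group therefore sits on an atom that keeps its neighbours, next to C7, which loses its bond to C1. The products are carbon monoxide and a diene that still holds the formyl or isopropyl group on C9, with C7 as a methylene end.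

The two barriers have the same kind of zero: the reactant at its lowest located minimum; both levels use one set of geometries, optimised at B3LYP-D3(BJ)/def2-SVP; two barriers that lie 1.0 kcal/mol or less apart count as too close to call; electronic energy and the gas phase apply to every barrier here.

For the formyl member the barrier at B3LYP-D3(BJ)/def2-SVP is 49.6 kcal/mol, for the isopropyl member it is 52.7 kcal/mol; the formyl member's is the lower by 3.1 kcal/mol.

At B3LYP-D3(BJ)/def2-TZVP, the formyl member has a barrier of 46.2 kcal/mol and the isopropyl member one of 49.2 kcal/mol; between the two lies a gap of 3.0 kcal/mol, the formyl member being the lower.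

The barriers move by -3.4 kcal/mol for the formyl member and by -3.5 kcal/mol for the isopropyl member between B3LYP-D3(BJ)/def2-SVP and B3LYP-D3(BJ)/def2-TZVP; taken as the isopropyl member's barrier less the formyl member's, the gap is +3.1 kcal/mol at B3LYP-D3(BJ)/def2-SVP and +3.0 kcal/mol at B3LYP-D3(BJ)/def2-TZVP, a move of 0.1 kcal/mol.

For the 320 pairs counted in this class, which 264 reactions make up, the same change of level moves a barrier by 3.4 kcal/mol in the median and a pair's gap by 0.2 kcal/mol, sizes without sign; eight of ten gaps move by 0.5 kcal/mol or less; of the 131 pairs whose gap is called at B3LYP-D3(BJ)/def2-SVP, the order at B3LYP-D3(BJ)/def2-TZVP is the same in 107, the reverse in none and too close to call in 24; the count takes in this pair too.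

Should a further pair of this class come up, the gap at B3LYP-D3(BJ)/def2-SVP carries over to B3LYP-D3(BJ)/def2-TZVP as it is, within 0.5 kcal/mol in eight cases of ten; against a gap's 0.2 kcal/mol, a barrier's own median move is 3.4 kcal/mol: twice as much or more; these numbers leave aside how near either level comes to the truth.

This pair's gap moves by 0.1 kcal/mol, within the allowance of 0.5 kcal/mol; the pair's order holds: the formyl member has the lower barrier at B3LYP-D3(BJ)/def2-SVP and at B3LYP-D3(BJ)/def2-TZVP.

How often such an estimate holds was counted on some computed cases of the class; for further cases it may hold less often.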